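In `Fc1ccccc1/[CH:2]=[CH:5]/[CH2:3][S:7][C:9]#[N:8]>>Fc1ccccc1[C@@H:2]([N:8]=[C:9]=[S:7])[CH:5]=[CH2:3]` the bond to make is N8-C2 and the bond to break is S7-C3. The step drawn here, read from left to right, is a [3,3]-sigmatropic rearrangement of an allylic cyanate or thiocyanate to an isocyanate or isothiocyanate. What else has to change can be read off the two structures. Along the carbon chain, C3-C5 rises to a double bond and C5-C2 drops to a single bond. At the other end, C9-S7 rises to a double bond, and N8-C9, drawn triple on the left, is drawn double on the right. The fluorinated ring stays attached to C2 throughout. At the transition state the reacting atoms form a ring of six atoms.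

How high does that transition state lie above the reactant, and does the height change with the kind of energy? Before any number can be trusted, its terms have to be fixed: what follows is electronic energy at ωB97M-V/def2-TZVP on geometries from B3LYP-D3(BJ)/def2-SVP in the gas phase wherever nothing else is named, with each barrier counted from the reactant at its lowest located minimum. For the bare electronic energy, the calculation finds a barrier of 26.5 kcal/mol in electronic energy above the reactant at its lowest located minimum at ωB97M-V/def2-TZVP//B3LYP-D3(BJ)/def2-SVP in the gas phase.

What happens once zero-point energy is counted? That correction leaves a barrier of 25.8 kcal/mol in electronic energy with zero-point energy above the reactant at its lowest located minimum at ωB97M-V/def2-TZVP//B3LYP-D3(BJ)/def2-SVP in the gas phase. The next quantity needs a plain meaning before it can be judged. The enthalpy of activation is the heat it costs, at constant pressure, to take the reactant to the transition state, with vibrational and thermal energy included. For this saddle point the enthalpy comes out as a barrier of 25.4 kcal/mol in enthalpy above the reactant at its lowest located minimum at ωB97M-V/def2-TZVP//B3LYP-D3(BJ)/def2-SVP in the gas phase.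

Where does free energy place it? The harmonic treatment yields a barrier of 26.7 kcal/mol in free energy (harmonic, 1 atm) above the reactant at its lowest located minimum at ωB97M-V/def2-TZVP//B3LYP-D3(BJ)/def2-SVP in the gas phase. A sceptic also wants that step checked on the geometry level alone, and there going from electronic energy to free energy (harmonic, 1 atm) at B3LYP-D3(BJ)/def2-SVP in the gas phase moves the barrier, counted from the reactant at its lowest located minimum, by 0.2 kcal/mol, which counts as about the same. Does the handling of the low modes matter? Handled after Grimme, they give a barrier of 26.3 kcal/mol in free energy (low modes after Grimme, 1 atm) above the reactant at its lowest located minimum at ωB97M-V/def2-TZVP//B3LYP-D3(BJ)/def2-SVP in the gas phase.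

The standard state remains to be tested. The harmonic treatment now gives a barrier of 26.7 kcal/mol in free energy (harmonic, 1 M) above the reactant at its lowest located minimum at ωB97M-V/def2-TZVP//B3LYP-D3(BJ)/def2-SVP in the gas phase. The Grimme treatment gives a barrier of 26.3 kcal/mol in free energy (low modes after Grimme, 1 M) above the reactant at its lowest located minimum at ωB97M-V/def2-TZVP//B3LYP-D3(BJ)/def2-SVP in the gas phase.

And where does the step lead? The step shows a -6.4 kcal/mol reaction energy in electronic energy between the minima at the two ends of the path at B3LYP-D3(BJ)/def2-SVP in the gas phase. The path has a -0.7 kcal/mol reaction energy in electronic energy between the minima at the two ends of the path at ωB97M-V/def2-TZVP//B3LYP-D3(BJ)/def2-SVP in the gas phase.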